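Let us put the partners on the board: the aryl azide `[N-]=[N+]=Nc1ccc(F)cc1` and two alkynes, `C#CC` and `C#CCOC`. The methyl pairing, drawn out with its labels, is `Fc1ccc([N:9]=[N+:5]=[N-:7])cc1.C[C:1]#[CH:8]>>C[c:1]1[n:9](-c2ccc(F)cc2)[n:5][n:7][cH:8]1`. We read the azide outward from the ring: N9 carries the fluorophenyl group, N5 stands in the middle, and N7 is the far end. In the alkyne, C8 carries only a hydrogen, and C1 carries the group we are varying. N9-C1 forms, N7-C8 forms, and the product is a triazole with C1 bonded to N9.

The two members are identical except at that one position. One has a methyl group on C1, and the other has a methoxymethyl group, with its oxygen one methylene away from C1. The change sits directly on an atom that gains a bond.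

What should that change do? The forecaster reasoned that the two groups would differ electronically. It expected the oxygen to withdraw electron density from the alkyne through the methylene. The forecaster argued that a slightly more electron-poor alkyne should suit the nucleophilic end of the azide marginally better. It also reasoned that the oxygen could stabilise partial charge at C1. The forecaster judged that the methylene would keep these effects small. It expected the methoxymethyl member to have the lower barrier, and it guessed a figure for the gap.

Unless the sentence names something else, read every energy as electronic energy at ωB97M-V/def2-TZVP on geometries from B3LYP-D3(BJ)/def2-SVP in the gas phase and every barrier as measured from the separated molecules. On the direction of the effect, the blind forecast that the methoxymethyl member would have the lower barrier holds: the barrier in electronic energy above the separated molecules at ωB97M-V/def2-TZVP//B3LYP-D3(BJ)/def2-SVP in the gas phase for the methyl member, 20.3 kcal/mol, is higher than that for the methoxymethyl member, 17.4 kcal/mol. From one member to the other, the barrier in electronic energy above the separated molecules at ωB97M-V/def2-TZVP//B3LYP-D3(BJ)/def2-SVP in the gas phase of the methoxymethyl member lies 2.9 kcal/mol below that of the methyl member. The blind forecast of 1.2 kcal/mol for the gap by which the methoxymethyl member would lie below the other, both barriers taken in electronic energy above the separated molecules at ωB97M-V/def2-TZVP//B3LYP-D3(BJ)/def2-SVP in the gas phase, came out 1.7 kcal/mol too small, which counts as a hit.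

Now we take each transition state in turn. We begin at C1, where the group sits, and set N9-C1 beside N7-C8 at the terminal carbon. N9-C1 at the transition state of the methyl member, 2.29 Å, is longer than N7-C8, 2.08 Å. N9-C1 at the transition state of the methoxymethyl member, 2.26 Å, is longer than N7-C8, 2.10 Å.

Next we ask how far each bond has come, and we need a convention for that: by bond order is meant the Wiberg bond order in the IAO basis, at B3LYP-D3(BJ)/def2-SVP. The two members are about the same in the N7-C8 distance, the share of its change in bond order that N9-C1 has made and the share of its change in bond order that N7-C8 has made, all at the transition state. Along the path, the transition state is early in both members.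

And where does the step end? The reaction energy in electronic energy between the separate, relaxed molecules of the two sides at ωB97M-V/def2-TZVP//B3LYP-D3(BJ)/def2-SVP in the gas phase for the methoxymethyl member, -74.1 kcal/mol, is lower than that for the methyl member, -70.7 kcal/mol.

We close the board with a second pair of barriers: the barrier in electronic energy above the separated molecules at B3LYP-D3(BJ)/def2-SVP in the gas phase for the methyl member, 14.3 kcal/mol, is higher than that for the methoxymethyl member, 10.1 kcal/mol.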